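How high is the barrier in `C[S@:2]([CH2:5][CH:8]=[CH2:7])=[N:9]S(=O)(=O)C(F)F>>C[S:2][N:9](S(=O)(=O)C(F)F)[CH2:7][CH:8]=[CH2:5]`, and what does its transition state look like?

The forecaster thought the driving force should be large, since a hypervalent sulfur-nitrogen unit would become a neutral sulfenamide with a normal nitrogen-carbon bond.

As drawn, from left to right, this step is a [2,3] rearrangement of an allyl sulfilimine to an N-allyl sulfenamide.

Read the left side with me. S2 carries a methyl group, the allyl chain through C5, and N9 through a double bond. N9 bears the difluoromethylsulfonyl group. The chain runs C5, C8, C7, and C7-C8 is drawn double. On the right side, S2 keeps its methyl group and N9, N9 now bears C7, and the double bond stands at C8-C5. So C7-N9 forms and C5-S2 breaks. C7-C8 and S2-N9 each drop to a single bond, and C8-C5 rises to a double bond.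

Those are the drawn changes, and now we can follow the forecast built on them. To the forecaster, the sulfonyl group would pull electron density away and make N9 a poorer nucleophile. The forecaster reasoned that the same group should also stabilize negative charge gathering on nitrogen during the loosening of the sulfur-nitrogen double bond. The forecaster judged that the damping of the nucleophile should be slight, and it reasoned that the barrier estimate should allow for that damping.

The forecaster pictured C5-S2 as a long, soft bond that should be stretched past its normal length at the saddle point. The forecaster expected C7-N9 to be still quite long at that point. The forecaster argued that the strongly exothermic character should let the transition state resemble the reactant. The forecaster concluded that the transition state would be early, with both partial bonds long.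

Now let us walk along the path itself. The level is ωB97M-V/def2-TZVP//B3LYP-D3(BJ)/def2-SVP in the gas phase, the energies are given in electronic energy and a barrier is counted from the minimum at the reactant end of the path, unless something else is named. The path has a single stage, and the saddle point on it has a single imaginary frequency of 232i cm-1.

Your question began with the height of that saddle point. The calculation gives a barrier of 20.9 kcal/mol above the minimum at the reactant end of the path, in electronic energy at ωB97M-V/def2-TZVP//B3LYP-D3(BJ)/def2-SVP in the gas phase. The blind forecast of 22.0 kcal/mol for the barrier in electronic energy above the minimum at the reactant end of the path at ωB97M-V/def2-TZVP//B3LYP-D3(BJ)/def2-SVP in the gas phase proved 1.1 kcal/mol too high, which counts as a hit. The whole step comes with a -13.7 kcal/mol reaction energy between the minima at the two ends of the path, in electronic energy at ωB97M-V/def2-TZVP//B3LYP-D3(BJ)/def2-SVP in the gas phase.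

Next, take the geometry of the two bonds drawn as breaking and forming. The breaking bond starts as C5-S2 at 1.88 Å at the reactant end of the path, and the optimised saddle point has C5-S2 at 2.41 Å at the transition state. The forecast of 2.40 Å for C5-S2 proved 0.01 Å too short, which counts as a hit. On the other side, the forming bond ends the path as C7-N9 at 1.48 Å at the product end of the path, and the saddle point has C7-N9 at 2.29 Å at the transition state. The forecast of 2.20 Å for C7-N9 proved 0.09 Å too short, which counts as a hit.

Then comes the question of how far each bond has travelled, and here two definitions help. By bond order is meant the Wiberg bond order in the IAO basis, by charge the IAO charge, at B3LYP-D3(BJ)/def2-SVP.

Take the charges on the atoms of the chain and on sulfur, each beside its starting value. The reactant has S2 with a charge of 0.87 e at the reactant end of the path, and the saddle point has S2 with a charge of 0.56 e at the transition state. At the carbon leaving sulfur, the reactant has C5 with a charge of -0.36 e at the reactant end of the path, and the saddle point has C5 with a charge of -0.26 e at the transition state. At the other end of the chain, the reactant has C7 with a charge of -0.24 e at the reactant end of the path, and the saddle point has C7 with a charge of -0.18 e at the transition state.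

Now the bond orders. The saddle point has C7-N9 with a bond order of 0.29 and C5-S2 with a bond order of 0.38. Inside the chain, the same structure has C8-C5 with a bond order of 1.44 and C7-C8 with a bond order of 1.52.

Set those values against the two ends of the path. C7-N9 stands at 29% of its change in bond order, and C5-S2 stands at 54% of its change in bond order. At the transition state, C5-S2 is further along than C7-N9. The step shows a synchronicity of 0.70 at the transition state. In the motion across the saddle point, of the stretching of the two forming and breaking bonds in the imaginary mode, C7-N9 makes up 62%. On average the two forming and breaking bonds stand at 42% of their change in bond order at the transition state. The blind forecast that the transition state would be early does not hold: the saddle point is central.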